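Given the step `Fc1ccc(/[CH:1]=[CH:6]\[O:8][CH2:4][C:7]#[CH:5])cc1>>Fc1ccc([C@H:1]([CH:5]=[C:7]=[CH2:4])[CH:6]=[O:8])cc1`, with C1-C5 to be made and O8-C4 to be broken, what are the two molecules and what changes at the reacting atoms? As drawn, from left to right, this step is a propargyl Claisen-type [3,3]-sigmatropic rearrangement to an allene. The reactant is an ether in which O8 joins the alkene carbon C6 to the methylene carbon C4. The other alkene carbon, C1, carries a para-fluorophenyl ring and one hydrogen, and the ring and O8 are drawn cis across the double bond. C4 is joined to C7, and C7 is triple-bonded to C5, the terminal alkyne carbon with its one hydrogen. The product is an aldehyde with an allene on its alpha carbon. That alpha carbon is C1, a stereocentre drawn in one configuration, bearing hydrogen, the para-fluorophenyl ring, the aldehyde carbon C6 and the allene end C5. In the allene, C5 keeps its hydrogen, C7 is the middle carbon and C4 is a methylene end. C6-O8 rises to a double bond and C1-C6 drops to a single bond. C4-C7 rises to a double bond, and C7-C5 goes from triple to double. At the transition state the reacting atoms form a ring of six atoms. Both levels are run on one set of geometries, from B3LYP-D3(BJ)/def2-SVP; each reaction energy is taken between the reactant and the product, each at its lowest located minimum; all energies are electronic energies in the gas phase. The reaction energy of this step is -16.2 kcal/mol at M06-2X/def2-TZVP, -19.7 kcal/mol at ωB97M-V/def2-TZVP: the reaction energy shifts by -3.5 kcal/mol. Over 197 counted steps of this class, the shift has its median at -3.1 kcal/mol; -3.8 kcal/mol to -2.7 kcal/mol holds eight of ten; among those counted, this step lies inside that span. As to a further step of the class, take 3.1 kcal/mol off its reaction energy at M06-2X/def2-TZVP to estimate the one at ωB97M-V/def2-TZVP, with a margin of 0.7 kcal/mol (how far that span reaches from its median); the margin is on the shift between the two levels alone, not on how accurate either level is. This step by the rule: -16.2 kcal/mol less 3.1 kcal/mol comes to -19.3 kcal/mol; the value computed at ωB97M-V/def2-TZVP is -19.7 kcal/mol, 0.4 kcal/mol away, inside the margin.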